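Start with the reactant of the 4-chlorophenyl member, `N#C[C:2]1=[C:5](c2ccc(Cl)cc2)[C@H:4]2O[C@@H:7]1[CH:6]=[CH:9]2`. C5 bears the aryl group, C2 bears the cyano group, and the two carbons share the ring double bond as drawn. C5 is bonded to C4 and C2 is bonded to C7. C4 and C7 are linked in two ways: through the ring oxygen, and through the two-carbon bridge of C9 and C6, which carries the other double bond.

What happens to this skeleton? The reaction as drawn is `N#C[C:2]1=[C:5](c2ccc(Cl)cc2)[C@H:4]2O[C@@H:7]1[CH:6]=[CH:9]2>>N#C[c:2]1[c:5](-c2ccc(Cl)cc2)[cH:4]o[cH:7]1.[CH:9]#[CH:6]`. Two bonds break, C4-C9 and C7-C6, and the bridge of C6 and C9 leaves as acetylene. In the furan that stays behind, C4-C5 and C2-C7 rise to double bonds, and C5-C2 drops to a single bond, while in the acetylene C6-C9 rises to a triple bond.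

What differs from member to member? Only the aryl group on C5, one bond away from C4, an atom of a breaking bond. The 2-chlorophenyl member, `N#C[C:2]1=[C:5](c2ccccc2Cl)[C@@H:4]2[CH:9]=[CH:6][C@H:7]1O2`, has its chlorine beside the ring carbon attached to C5. The 4-(trifluoromethyl)phenyl member, `N#CC1=C(c2ccc(C(F)(F)F)cc2)[C@H]2C=C[C@@H]1O2`, has its group opposite that carbon, and the 4-bromophenyl member, `N#CC1=C(c2ccc(Br)cc2)[C@@H]2C=C[C@H]1O2`, has its bromine there, as the 4-chlorophenyl member has its chlorine. The pentafluorophenyl member, `N#CC1=C(c2c(F)c(F)c(F)c(F)c2F)[C@@H]2C=C[C@H]1O2`, has fluorine on all five free ring positions, and thus on both positions beside the attachment. Three members therefore carry a group opposite the attachment alone, and two carry a group beside it.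

What might these differences do to the barrier? The forecaster reasoned that the aryl group could turn coplanar as the ring flattened toward the furan and that it could then accept electron density from that ring. A stronger electron-withdrawing aryl group was expected to stabilize the transition state relative to the reactant. The forecaster thought that trifluoromethyl would withdraw most strongly and that bromine would accept slightly better than chlorine. Among the para members, the order should then run from the 4-(trifluoromethyl)phenyl member through the 4-bromophenyl member to the 4-chlorophenyl member. An ortho chlorine was expected to twist the aryl ring out of the plane of the forming furan, which would give the 2-chlorophenyl member the highest barrier. The forecaster thought that the pentafluorophenyl ring would also twist but would keep its inductive withdrawal. The forecaster judged that this member would fall between the 4-bromophenyl and 4-chlorophenyl members.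

How high is the climb in each member? Unless something else is named, an energy here is an electronic energy at ωB97M-V/def2-TZVP on geometries from B3LYP-D3(BJ)/def2-SVP in the gas phase, and a barrier is counted from the reactant at its lowest located minimum. Concerning the height of the five barriers, the blind forecast that the barriers would rise in the order the 4-(trifluoromethyl)phenyl member, the 4-bromophenyl member, the pentafluorophenyl member, the 4-chlorophenyl member and the 2-chlorophenyl member stays open: the calculation does not settle it: in rising order of the barrier in electronic energy above the reactant at its lowest located minimum at ωB97M-V/def2-TZVP//B3LYP-D3(BJ)/def2-SVP in the gas phase: the 4-(trifluoromethyl)phenyl member, 43.0 kcal/mol, and the 2-chlorophenyl member, 43.1 kcal/mol, and the pentafluorophenyl member, 43.2 kcal/mol, and the 4-bromophenyl member, 43.4 kcal/mol, and the 4-chlorophenyl member, 43.5 kcal/mol, about the same. Across the series the calculation spans a range of 0.5 kcal/mol between the lowest and the highest value of the barrier in electronic energy above the reactant at its lowest located minimum at ωB97M-V/def2-TZVP//B3LYP-D3(BJ)/def2-SVP in the gas phase in the series. A second reckoning covers a range of 0.6 kcal/mol between the lowest and the highest value of the barrier in electronic energy above the reactant at its lowest located minimum at B3LYP-D3(BJ)/def2-SVP in the gas phase in the series.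

Do the members part on the energy of the whole reaction? In rising order of the reaction energy in electronic energy between the separate, relaxed molecules of the two sides at ωB97M-V/def2-TZVP//B3LYP-D3(BJ)/def2-SVP in the gas phase: the pentafluorophenyl member, 18.7 kcal/mol, and the 4-(trifluoromethyl)phenyl member, 18.9 kcal/mol, and the 2-chlorophenyl member, 19.4 kcal/mol, and the 4-bromophenyl member, 19.4 kcal/mol, and the 4-chlorophenyl member, 19.4 kcal/mol, about the same.

What do the two breaking bonds look like at the saddle point? C7-C6 at the transition state of the 4-chlorophenyl member, 2.14 Å, is shorter than C4-C9, 2.19 Å. C4-C9 at the transition state of the 2-chlorophenyl member, 2.19 Å, is longer than C7-C6, 2.13 Å. C4-C9 at the transition state of the pentafluorophenyl member, 2.20 Å, is longer than C7-C6, 2.12 Å. C4-C9 at the transition state of the 4-bromophenyl member, 2.19 Å, is longer than C7-C6, 2.15 Å. The optimised structure of the remaining member has C4-C9 at 2.18 Å and C7-C6 at 2.15 Å at the transition state of the 4-(trifluoromethyl)phenyl member.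

The last question concerns the bond orders. Bond orders are Wiberg bond orders in the IAO basis, at B3LYP-D3(BJ)/def2-SVP. How evenly do the two bonds give way on that measure? The calculation arrives at a synchronicity of 0.98 at the transition state of the 4-chlorophenyl member, a synchronicity of 0.98 at the transition state of the 4-(trifluoromethyl)phenyl member and a synchronicity of 0.98 at the transition state of the 4-bromophenyl member. Next come a synchronicity of 0.97 at the transition state of the pentafluorophenyl member and a synchronicity of 0.97 at the transition state of the 2-chlorophenyl member. At the transition state of the 4-chlorophenyl member, C4-C9 and C7-C6 are about equally far along, and at the transition state of the 4-(trifluoromethyl)phenyl member, C4-C9 and C7-C6 are about equally far along. Likewise, C4-C9 and C7-C6 are about equally far along at the transition state of the 4-bromophenyl member.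

And where on the path does the saddle point stand? On average the two breaking bonds stand at 61% of their change in bond order at the transition state of the 4-chlorophenyl member, and on average the two breaking bonds stand at 60% of their change in bond order at the transition state of the pentafluorophenyl member. The transition state is late in all five members.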